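The path begins at its reactant end, before any bond has started to change, with two separate molecules. The reaction, with labels on the reacting atoms, is `[CH2:2]=[NH+:4][CH2-:7].CC(C)/[CH:3]=[CH:8]/C>>CC(C)[C@@H:3]1[CH2:7][NH:4][CH2:2][C@H:8]1C`. As drawn, from left to right, this step is a 1,3-dipolar cycloaddition of an azomethine ylide to an alkene.

What is the ylide? It is `[CH2:2]=[NH+:4][CH2-:7]`, a chain of three atoms: C2, N4 and C7. C2 is a methylene end, joined to N4 by a double bond. N4 carries one hydrogen and a formal positive charge. C7 is a methylene end with a formal negative charge, joined to N4 by a single bond. The two formal charges cancel, so the molecule is neutral overall. Hydrogens are the only substituents on these three atoms.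

What is the alkene? It is `CC(C)/[CH:3]=[CH:8]/C`, with its double bond between C3 and C8, drawn trans. C3 carries an isopropyl group and one hydrogen. C8 carries a methyl group and one hydrogen.

Which bonds form? There are two. C2-C8 forms, joining the methylene end that holds the double bond to the carbon with the methyl group. C7-C3 forms, joining the methylene end with the negative charge to the carbon with the isopropyl group.

What happens to the bonds already there? C2-N4 drops to a single bond, and C8-C3 drops to a single bond. N4-C7 is drawn as a single bond on both sides of the reaction. Nothing breaks as drawn.

What stands at the product end? It is `CC(C)[C@@H:3]1[CH2:7][NH:4][CH2:2][C@H:8]1C`, a ring of five atoms that runs C3, C7, N4, C2, C8 and closes back to C3. N4 is now an uncharged ring nitrogen that keeps its one hydrogen. C2 and C7 are ring methylene groups on either side of it. The isopropyl group on C3 and the methyl group on C8 stand on neighbouring ring atoms, and both of these carbons are drawn as stereocentres.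

What do the reacting atoms form between the two ends? At the saddle point C2, N4, C7, C3 and C8 form a ring of five atoms, and the shape of the transition state is exo.

Counted from the complex of the two partners, the energies are electronic, at B3LYP-D3(BJ)/def2-SVP in the gas phase; how far a bond has come is measured by the share made of its change in Wiberg bond order from end to end of the path. 4.8 kcal/mol is the barrier, -59.9 kcal/mol the reaction energy. At the saddle point C2-C8 measures 2.47 Å (bond order 0.26) and C7-C3 measures 2.49 Å (bond order 0.25).

There the two forming bonds have come 25% of their way on the mean; in its class, 258 steps computed alike, the median is 27% and eight of ten lie between 20% and 30%: this step lies inside that span. Up to a reaction energy of -43.0 kcal/mol, their median, these steps make up the more downhill half, with saddle points at a median of 26%; the other half at 27%: within a point of each other: in this class the two halves do not part; this step is of the more downhill half. Three classes, computed alike and ordered by their median reaction energies, each with that median and, behind it, the median of how far the bonds have come at its saddle points: this step's own class, 258 steps: -43.0 kcal/mol, 27%; 657 steps of the kind a 1,3-dipolar cycloaddition of a diazo compound to an alkene: -23.3 kcal/mol, 34%; 152 steps of the kind a [1,5]-sigmatropic shift of a silyl group around a cyclopentadiene ring: +1.4 kcal/mol, 51%. A next step of this step's class has 7 points to allow for around the class's median: eight of ten or more of its steps keep within that. B3LYP-D3(BJ)/def2-SVP puts this step's reaction energy too high: on the same geometries ωB97M-V/def2-TZVP gives -68.2 kcal/mol. At ωB97M-V/def2-TZVP the median reaction energy for this step's class would be about -52 kcal/mol in place of -43.0 kcal/mol. At ωB97M-V/def2-TZVP the median reaction energy for the 1,3-dipolar cycloaddition of a diazo compound to an alkene would be about -31 kcal/mol in place of -23.3 kcal/mol.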